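`COc1ccc(/[CH:5]=[CH:3]/[O:2][CH2:8][C:6]#[CH:1])cc1>>COc1ccc([C@H:5]([CH:1]=[C:6]=[CH2:8])[CH:3]=[O:2])cc1`

`C[Si](C)(C)O/[CH:5]=[CH:3]/[O:2][CH2:8][C:6]#[CH:1]>>C[Si](C)(C)O[C@H:5]([CH:1]=[C:6]=[CH2:8])[CH:3]=[O:2]`

Read from left to right, both reactions drawn here are of one class: each is a propargyl Claisen-type [3,3]-sigmatropic rearrangement to an allene.

One group is all that separates these two structures: a 4-methoxyphenyl ring in the 4-methoxyphenyl member, and a trimethylsiloxy group, joined through its oxygen, in the trimethylsiloxy member. The rest of the two starting materials is alike. Each is a propargyl vinyl ether: O2 links the vinyl carbon C3 to the methylene carbon C8, C3 is double-bonded to C5, and C8 is joined to the alkyne carbon C6, whose partner at the triple bond is C1. In both reactions C5-C1 forms and O2-C8 breaks, and the reacting atoms form a ring of six atoms at the transition state. Around that ring, C3-O2 rises to a double bond, C5-C3 drops to a single bond, C8-C6 rises to a double bond and C6-C1 drops to a double bond. The changed group sits on C5, an atom that gains a bond in the reaction. Each product is an aldehyde, with C3 as the carbonyl carbon and O2 as its oxygen. The carbon next to that carbonyl, C5, also bears a hydrogen and the allene C1, C6, C8.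

No lower barrier is named where the two lie within 1.0 kcal/mol; the two barriers have one kind of zero: the reactant at its lowest located minimum; no structure is optimised anew for the other kind of energy: geometries and harmonic frequencies are those of B3LYP-D3(BJ)/def2-SVP; the level and the medium stay the same throughout: B3LYP-D3(BJ)/def2-SVP, in the gas phase; 298.15 K and 1 atm, ideal gas, are the conditions of the free energies.

In electronic energy, the 4-methoxyphenyl member has a barrier of 26.2 kcal/mol and the trimethylsiloxy member one of 22.6 kcal/mol; the trimethylsiloxy member's is the lower by 3.6 kcal/mol.

The 4-methoxyphenyl member's barrier stands at 25.5 kcal/mol and the trimethylsiloxy member's at 22.8 kcal/mol in free energy: the trimethylsiloxy member has the lower one, by 2.7 kcal/mol.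

The change from electronic energy to free energy moves the 4-methoxyphenyl member's barrier by -0.7 kcal/mol and the trimethylsiloxy member's by +0.2 kcal/mol; the gap, the trimethylsiloxy member's barrier less the 4-methoxyphenyl member's, goes from -3.6 kcal/mol to -2.7 kcal/mol: a move of 0.9 kcal/mol.

Over 79 counted pairs, made of 54 reactions of this class, a gap moves by 0.5 kcal/mol in the median where a barrier moves by 1.0 kcal/mol (sizes alone), and by 1.0 kcal/mol or less in eight pairs of ten; 64 of the pairs have a gap that is called in electronic energy: in free energy the order is kept in 62 of these, turned round in none and too close to call in 2; this pair is among those counted.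

Where a further pair of the class comes in, the estimate of the gap in free energy is the gap in electronic energy, to within 1.0 kcal/mol in eight cases of ten; against a gap's 0.5 kcal/mol, a barrier's own median move is 1.0 kcal/mol: twice as much or more; these numbers leave aside how near the harmonic treatment comes to the truth.

This pair's gap moves by 0.9 kcal/mol, within the 1.0 kcal/mol that eight of ten keep; the order of the two holds, with the trimethylsiloxy member the lower in electronic energy as in free energy.

How often such an estimate holds was counted on some computed cases of the class; for further cases it may hold less often.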